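Two ketenes meet here, one with a methylthio group next to its central carbon and one with two hydrogens on its methylene end: `O=[C:7]=[CH2:1].CSC=[C:5]=[O:3]>>CS/C=[C:5]1/[CH2:1][C:7](=O)[O:3]1`. As drawn, from left to right, this step is a [2+2] cycloaddition of two ketenes to a 4-alkylidene beta-lactone (the diketene type).

Take the unsubstituted ketene, `O=[C:7]=[CH2:1]`, to begin with. C1 is its methylene end, carrying two hydrogens and doubly bonded to C7. C7 is the central ketene carbon, with C1 on one side and an unlabelled oxygen on the other. The partner, `CSC=[C:5]=[O:3]`, is a ketene as well. C5 is its central carbon and O3 is its oxygen, doubly bonded to C5 and bearing nothing further. The methylthio group, a sulfur with a methyl on it, stands on the unlabelled carbon doubly bonded to C5, and that carbon also carries one hydrogen. The sulfur is therefore two bonds away from C5, on an atom outside the labelled set.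

Two bonds form. C1-C5 joins the methylene end of the unsubstituted ketene to the central carbon of the sulfur-bearing ketene. C7-O3 joins the central carbon of the unsubstituted ketene to the oxygen of the sulfur-bearing ketene. In the same step, C1-C7 drops to a single bond and C5-O3 drops to a single bond.

What is new in the product, `CS/C=[C:5]1/[CH2:1][C:7](=O)[O:3]1`, is a four-membered ring of C1, C5, O3 and C7. C1 is now a ring methylene, O3 is the ring oxygen joining C5 and C7, C7 is a ring carbonyl carbon that keeps its unlabelled oxygen, and C5 carries a double bond out of the ring to the carbon bearing the methylthio group.

In this class two molecules meet at the saddle point; level, geometries and harmonic frequencies: B3LYP-D3(BJ)/def2-SVP, gas phase; both barriers count from the separated molecules. Zero-point energy is what a molecule's vibrations keep at absolute zero; a barrier takes in its change from starting point to saddle point. The barrier goes from 18.7 kcal/mol in electronic energy to 21.4 kcal/mol with zero-point energy: by +2.7 kcal/mol. 272 reactions of the class are counted: their median correction is +1.3 kcal/mol, and four of five run from +0.8 kcal/mol to +1.9 kcal/mol. What to try on a further reaction of the class: add 1.3 kcal/mol, allow a margin of 0.6 kcal/mol; at least four cases in five stayed inside that. This reaction's own sum, 20.0 kcal/mol, misses the computed 21.4 kcal/mol by 1.4 kcal/mol: outside the margin.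

How often such an estimate holds was counted on some computed cases of the class; for further cases it may hold less often.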